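`C[C:5]1=[CH:3][C@H:2](C)[C:6](=[O:1])[CH2:7]1`

Methyl groups sit on C2 and C5 in the reaction as drawn, `C[C:5]1=[CH:3][C@H:2](C)[C:6](=[O:1])[CH2:7]1>>C[C:5](/[CH:3]=[CH:2]\C)=[CH2:7].[C-:6]#[O+:1]`. As drawn, from left to right, this step is a cheletropic loss of carbon monoxide from a cyclic ketone to a diene. The reactant is a five-membered carbocycle with one ketone group and one carbon-carbon double bond in the ring, and the ring runs from C6 through C2, C3, C5 and C7 back to C6. The carbonyl carbon C6 bears the oxygen O1 and has two ring neighbours, C2 and C7. C2 is a stereocentre that carries a methyl group and one hydrogen, whereas C7 is a methylene group with two hydrogens and no other substituent. C3 bears one hydrogen and C5 bears the second methyl group. These two atoms share the ring double bond; C3 is bonded to C2, and C5 is bonded to C7. Two single bonds break in this step, C2-C6 and C7-C6, and C6 leaves the ring with O1 as a molecule of two atoms. That molecule is drawn with a triple bond between C6 and O1, a formal negative charge on C6 and a formal positive charge on O1. C2-C3 rises to a double bond, C5-C7 rises to a double bond, and C3-C5 drops to a single bond. The organic product is an open chain: C7 is now a terminal methylene group, C2 has lost its stereocentre, and its methyl group stands cis to C5 across the new C2-C3 double bond as drawn. Gas phase, electronic energies, barriers from the reactant at its lowest located minimum; the geometries come from B3LYP-D3(BJ)/def2-SVP. The barrier of this step: 57.5 kcal/mol at B3LYP-D3(BJ)/def2-SVP; 60.6 kcal/mol at ωB97M-V/def2-TZVP; the move, +3.1 kcal/mol. Over 378 steps of the class, computed alike, that change has a median of +2.5 kcal/mol; its middle eight tenths run from +1.2 kcal/mol to +3.4 kcal/mol: this step lies inside that span. The barrier at B3LYP-D3(BJ)/def2-SVP with the class's median added came within 1.3 kcal/mol of the barrier at ωB97M-V/def2-TZVP in eight of ten or more of these steps: allow for as much on a next step of the class. This step's own sum, 60.0 kcal/mol, misses its barrier at ωB97M-V/def2-TZVP by 0.6 kcal/mol: within the allowance.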